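How far apart do two kinds of calculation put the barrier of this step, and what do I allow for on a next one?

Look at the drawing: `FC(F)C[C:4](=[O+:3][O-:9])[CH2:5]C(F)F>>FC(F)C/[C:4]([O:3][OH:9])=[CH:5]\C(F)F`. C4 carries O3 and two identical arms, each a methylene carbon bound to a difluoromethyl group. O3 bears the formal positive charge, and O9, bound to it, bears the formal negative charge. C5 is the methylene carbon of one arm, and H5 is one of its two hydrogens. The step drawn here, read from left to right, is a 1,4-shift of a hydrogen from the syn alkyl group of a carbonyl oxide to its end oxygen. Now take the bonds between the named atoms. H5-C5 breaks and H5-O9 forms. C5-C4 rises to a double bond, and C4-O3 drops to a single bond. The product is a hydroperoxide on a carbon-carbon double bond: O9 now bears the former H5, both oxygens are neutral, and C5 bears one hydrogen.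

Gas phase, electronic energies, barriers from the reactant at its lowest located minimum; the geometries come from B3LYP-D3(BJ)/def2-SVP. 16.6 kcal/mol at M06-2X/def2-TZVP, 15.5 kcal/mol at ωB97M-V/def2-TZVP: this step's barrier moves by -1.1 kcal/mol between the two. The class's own record, 63 steps computed alike: a median move of -1.0 kcal/mol, eight of ten from -1.2 kcal/mol to -0.7 kcal/mol: this step lies inside that span. For a next step computed alike expect the barrier at ωB97M-V/def2-TZVP within 0.3 kcal/mol of its barrier at M06-2X/def2-TZVP plus the class's median: in eight of ten cases or more a counted step stayed within the allowance. Left as they are, this step's two barriers are 1.1 kcal/mol apart; the class's median added gives a sum of 15.6 kcal/mol, 0.1 kcal/mol away: within the allowance. This step belongs to the 63 steps counted.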